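`C[C:3]#[N+:8][CH2-:1].C[C:2](CC#N)=[CH2:5]`

Two reactions differ in one group: the alkene carbon C2 bears a cyanomethyl group in one member and a propyl group in the other. Both groups reach C2 through a methylene carbon, and C2 also carries a methyl group in both members. The cyanomethyl member is drawn as `C[C:3]#[N+:8][CH2-:1].C[C:2](CC#N)=[CH2:5]>>C[C:3]1=[N:8][CH2:1][CH2:5][C@@:2]1(C)CC#N`, the propyl member as `C[C:3]#[N+:8][CH2-:1].CCC[C:2](C)=[CH2:5]>>CCC[C@@:2]1(C)[C:3](C)=[N:8][CH2:1][CH2:5]1`.

The second molecule, `C[C:3]#[N+:8][CH2-:1]`, is common to both. C3 carries a methyl group and is triply bonded to N8, which has the positive formal charge, and C1 has the negative one. Each product holds a five-membered ring with one nitrogen in it.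

Two new bonds are drawn: C3-C2 forms and C1-C5 forms, and C2-C5 drops to a single bond while C3-N8 drops from a triple to a double bond. The varied group sits directly on C2, an atom that gains a bond. It stands one atom away from C5, the other alkene carbon. What does this change do to the barrier? Does either new bond respond to it? Does the end of the step respond?

The barrier comes first, and here the level is ωB97M-V/def2-TZVP//B3LYP-D3(BJ)/def2-SVP in the gas phase, energies are told in electronic energy and a barrier is measured from the separated molecules, save where something else is named. In the calculation, from the cyanomethyl member to the propyl member the barrier in electronic energy above the separated molecules at ωB97M-V/def2-TZVP//B3LYP-D3(BJ)/def2-SVP in the gas phase goes up by 3.3 kcal/mol, from 5.5 kcal/mol to 8.8 kcal/mol.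

Next comes the transition state of each member, and for the progress of its bonds charges are IAO charges and bond orders are Wiberg bond orders in the IAO basis, at B3LYP-D3(BJ)/def2-SVP. The group stands on C2. The first bond to ask about is therefore C3-C2, and its partner is C1-C5 at the far end of the alkene. Has either bond run ahead of the other in either member? C1-C5 and C3-C2 are about equally far along at the transition state of the cyanomethyl member, and at the transition state of the propyl member, C1-C5 and C3-C2 are about equally far along.

Where on the path do these structures stand? The transition state is early in both members.

What of the charges on the four reacting carbons, the progress of the new bonds and the evenness of their change? Side by side, the two members are about the same in the mean share of their change in bond order that the two forming bonds have made, the charge on C3, the charge on C1, the charge on C2, the charge on C5 and the synchronicity, all at the transition state.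

Where does the step end? For the products, the reaction energy in electronic energy between the separate, relaxed molecules of the two sides at ωB97M-V/def2-TZVP//B3LYP-D3(BJ)/def2-SVP in the gas phase for the cyanomethyl member, -77.3 kcal/mol, and that for the propyl member, -76.8 kcal/mol, are about the same.

And how do the two barriers look at the level used for the geometries? By the calculation, the barrier in electronic energy above the separated molecules at B3LYP-D3(BJ)/def2-SVP in the gas phase for the propyl member, 6.0 kcal/mol, is higher than that for the cyanomethyl member, 2.5 kcal/mol.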